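`C[C@@H](c1ccc(Cl)cc1)[CH:1]=[O+:2][BH-:3](C)C`

H3-C1 has to be made and B3-H3 has to be broken in the step `C[C@@H](c1ccc(Cl)cc1)[CH:1]=[O+:2][BH-:3](C)C>>C[C@@H](c1ccc(Cl)cc1)[CH2:1][O:2][B:3](C)C`. The step drawn here, read from left to right, is a hydride shift from boron to carbon in the Lewis adduct of a borane and a carbonyl compound. The reactant, `C[BH-:3](C)[O+:2]=[CH:1][C@@H](C)c1ccc(Cl)cc1`, joins an aldehyde and dimethylborane through a bond from the carbonyl oxygen O2 to the boron B3. Its formal charges stand on those two atoms, plus on O2 and minus on B3, so the adduct as a whole is neutral. C1 is the carbonyl carbon, double-bonded to O2. Beyond O2, it bears one hydrogen and one carbon substituent, a stereocentre that carries a methyl group, a hydrogen and a para-chlorophenyl ring. The chlorine stands on the six-membered ring, opposite the point of attachment to the stereocentre. That stereocentre is unlabelled, lies outside the bonds that change, and is drawn with the same configuration on both sides of the arrow. B3 bears four groups: two methyl groups, H3 and O2. C1 and B3 are both bonded to O2, so H3 passes between two atoms that share one neighbour. One bond forms, H3-C1, and one breaks, B3-H3. In the same step C1-O2 drops to a single bond. B3-O2 is drawn as a single bond on both sides of the arrow. The methyl groups on B3 and the carbon substituent on C1 keep their bonds as drawn. The product, `C[B:3](C)[O:2][CH2:1][C@@H](C)c1ccc(Cl)cc1`, is a borinic ester: C1 is now a methylene carbon bearing the former H3 and its original hydrogen, O2 links it to a three-coordinate B3, and the formal charges are gone. Barriers from the reactant at its lowest located minimum, in electronic energy, in the gas phase, on geometries optimised at B3LYP-D3(BJ)/def2-SVP. The barrier of this step: 12.4 kcal/mol at B3LYP-D3(BJ)/def2-SVP; 11.5 kcal/mol at ωB97M-V/def2-TZVP; the move, -0.9 kcal/mol. Its class, 30 steps computed alike, has a median of -1.6 kcal/mol for that change, with eight of ten from -2.8 kcal/mol to -0.9 kcal/mol: this step lies at the upper edge of that span. In eight of ten or more of these steps the class's median, added to the barrier at B3LYP-D3(BJ)/def2-SVP, gave the barrier at ωB97M-V/def2-TZVP to within 1.2 kcal/mol: on a next step of the class computed alike allow for that much. This step's own sum, 10.8 kcal/mol, misses its barrier at ωB97M-V/def2-TZVP by 0.7 kcal/mol: within the allowance.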